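The bonds to be made and broken are read off `Fc1cc[c:8]([N+:7]#[C-:6])cc1>>Fc1cc[c:8]([C:6]#[N:7])cc1`. The step drawn here, read from left to right, is a rearrangement of an isocyanide to a nitrile. C8-C6 forms and C8-N7 breaks. On the left stands para-fluorophenyl isocyanide: a benzene ring carries a fluorine on one carbon and the isocyano group on the carbon opposite, C8. In that group C8 is bonded to N7, N7 is joined to the terminal carbon C6 by a triple bond, and the drawing places a formal positive charge on N7 and a formal negative charge on C6. On the right stands para-fluorobenzonitrile: C8 bears the cyano group through C6, C6 is joined to N7 by a triple bond, and N7 is the terminal atom, bonded to C6 alone. Neither atom of the cyano group carries a formal charge. C8 is a ring carbon, bonded to its two ring neighbours and carrying no hydrogen. Only the level of the energy changes: the geometries are those of B3LYP-D3(BJ)/def2-SVP; the comparison is of electronic energies in the gas phase; by reaction energy is meant the difference between the reactant and the product, each at its lowest located minimum. The reaction energy of this step is -19.7 kcal/mol at B3LYP-D3(BJ)/def2-SVP, -20.2 kcal/mol at ωB97M-V/def2-TZVP: the reaction energy shifts by -0.5 kcal/mol. Among the 192 steps counted for this class, shifts run from -0.6 kcal/mol to -0.3 kcal/mol in eight cases of ten, with a median of -0.5 kcal/mol; this step, one of those counted, lies inside that span. Given a further step of the class, its reaction energy at B3LYP-D3(BJ)/def2-SVP less 0.5 kcal/mol stands for the one at ωB97M-V/def2-TZVP; the margin is 0.2 kcal/mol, that span's farthest reach from its median; what the margin covers is the shift's spread among the counted steps, not the error of either level. On this step -19.7 kcal/mol less 0.5 kcal/mol gives -20.2 kcal/mol, which is the value computed at ωB97M-V/def2-TZVP to the tenth.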